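Notes to self, reading the drawing first: `C/[CH:3]=[CH:8]/CCC/[CH:7]=[CH:9]/[CH:1]=[CH:2]/F>>C[C@H:3]1[C@@H:8]2CCC[C@@H:7]2[CH:9]=[CH:1][C@@H:2]1F`. Fluorine sits on C2, at one end of the conjugated chain C7, C9, C1, C2. A methyl group sits on C3, and C3 is double-bonded to C8. A tether of three methylene groups links C8 to C7.

As drawn, from left to right, this step is an intramolecular Diels-Alder reaction.

C7-C8 and C2-C3 are the two bonds that form. In the same step C9-C1 rises to a double bond, while C7-C9, C1-C2 and C8-C3 each drop to a single bond. The product as drawn holds a six-membered ring fused to a five-membered ring. At the saddle point the ring fusion at C7-C8 is cis.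

How high should this be from the structures alone? The forecaster reasoned that the methyl group on C3 would neither activate the approach nor hinder it badly. It thought that the fluorine on C2 would leave the barrier near an unactivated hydrocarbon case. The forecaster argued that partial bond formation and some twisting of the tether would still have to be paid for. The barrier was expected to sit above that of a plain diene and alkene addition.

For the overall energy, the forecaster reasoned that turning two pi bonds into two sigma bonds would be strongly downhill. It thought that lost diene conjugation and a lost methyl-substituted alkene would trim that gain. The new five-membered ring with its cis fusion should trim it too. Fluorine on a saturated carbon should give a small gain back.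

Time for energies: what follows is electronic energy at ωB97M-V/def2-TZVP on geometries from B3LYP-D3(BJ)/def2-SVP in the gas phase, with each barrier counted from the reactant at its lowest located minimum, wherever nothing else is named. The calculation gives a 29.4 kcal/mol barrier at ωB97M-V/def2-TZVP//B3LYP-D3(BJ)/def2-SVP in the gas phase, in electronic energy, above the reactant at its lowest located minimum. On the height of the climb, the blind forecast of 29.0 kcal/mol for the barrier in electronic energy above the reactant at its lowest located minimum at ωB97M-V/def2-TZVP//B3LYP-D3(BJ)/def2-SVP in the gas phase was 0.4 kcal/mol too low, which counts as a hit.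

Where does the count begin? The path itself offers a second starting point, and there the computed result is a 25.7 kcal/mol barrier at ωB97M-V/def2-TZVP//B3LYP-D3(BJ)/def2-SVP in the gas phase, in electronic energy, above the minimum at the reactant end of the path.

What does the level of theory do to this barrier? One set of structures, the saddle point and the minima on both sides as optimised at B3LYP-D3(BJ)/def2-SVP, gives a barrier in electronic energy above the reactant at its lowest located minimum in the gas phase of 24.2 kcal/mol at B3LYP-D3(BJ)/def2-SVP, 27.5 kcal/mol at B3LYP-D3(BJ)/def2-TZVP, 29.0 kcal/mol at M06-2X/def2-TZVP, 31.4 kcal/mol at ωB97X-D/def2-TZVP and 29.4 kcal/mol at ωB97M-V/def2-TZVP. Taking the shifts one by one, going from B3LYP-D3(BJ)/def2-SVP to B3LYP-D3(BJ)/def2-TZVP//B3LYP-D3(BJ)/def2-SVP, in electronic energy in the gas phase, raises the barrier, counted from the reactant at its lowest located minimum, by 3.3 kcal/mol. Next, going from B3LYP-D3(BJ)/def2-SVP to M06-2X/def2-TZVP//B3LYP-D3(BJ)/def2-SVP, in electronic energy in the gas phase, raises the barrier, counted from the reactant at its lowest located minimum, by 4.8 kcal/mol. And going from B3LYP-D3(BJ)/def2-SVP to ωB97X-D/def2-TZVP//B3LYP-D3(BJ)/def2-SVP, in electronic energy in the gas phase, raises the barrier, counted from the reactant at its lowest located minimum, by 7.2 kcal/mol.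

Now where the step leads. The path ends with a reaction energy of -41.8 kcal/mol at ωB97M-V/def2-TZVP//B3LYP-D3(BJ)/def2-SVP in the gas phase, in electronic energy, between the minima at the two ends of the path. The geometry's own level has a reaction energy of -37.0 kcal/mol at B3LYP-D3(BJ)/def2-SVP in the gas phase, in electronic energy, between the minima at the two ends of the path. The calculation also reports a reaction energy of -38.1 kcal/mol at ωB97M-V/def2-TZVP//B3LYP-D3(BJ)/def2-SVP in the gas phase, in electronic energy, between the reactant and the product, each at its lowest located minimum. The blind forecast of -32.0 kcal/mol for the reaction energy in electronic energy between the reactant and the product, each at its lowest located minimum at ωB97M-V/def2-TZVP//B3LYP-D3(BJ)/def2-SVP in the gas phase was 6.1 kcal/mol too high.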